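`C[CH2:9][OH:3].COc1ccccc1[C:6](C(F)F)=[O:8]>>C[CH:9]=[O:3].COc1ccccc1[C@H:6](C(F)F)[OH:8]`

`C[CH2:9][OH:3].N#Cc1ccc([C:6](C(F)F)=[O:8])cc1>>C[CH:9]=[O:3].N#Cc1ccc([C@H:6](C(F)F)[OH:8])cc1`

Each of the two reactions drawn here, read from left to right, is an uncatalysed transfer of two hydrogens from an alcohol to a carbonyl group.

The one change between the two drawings is the aryl group on C6. The 2-methoxyphenyl member has a methoxy group on the ring carbon next to the one bonded to C6. The 4-cyanophenyl member has a cyano group on the ring carbon straight across from the one bonded to C6. C6 is the carbonyl carbon of the ketone, so the changed group sits directly on an atom that gains a bond.

Everything else is common to both drawings. Ethanol is the partner each time: C9 carries a methyl group, O3, H9 and one further hydrogen, and O3 carries H3. In each ketone, C6 is double-bonded to O8 and also carries a difluoromethyl group.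

In both members, H9-C6 and H3-O8 form, while H9-C9 and O3-H3 break. C9-O3 rises to a double bond and C6-O8 drops to a single bond. Read as a chemist reads a scheme, ethanol is oxidised and the ketone is reduced.

One product is acetaldehyde, the same for both members. The other is a secondary alcohol, in which C6 bears the aryl ring, the difluoromethyl group, the former H9 and the hydroxyl group made of O8 and the former H3.

All barriers here are electronic energies from one level, B3LYP-D3(BJ)/def2-SVP; at 1.0 kcal/mol or less a gap counts as too close to call; the geometries come from the gas phase for both media; either member's barrier starts from the separated molecules. For the 2-methoxyphenyl member the barrier in the gas phase is 15.9 kcal/mol, for the 4-cyanophenyl member it is 17.3 kcal/mol; between the two lies a gap of 1.4 kcal/mol, the 2-methoxyphenyl member being the lower. The barriers in a conductor-like polarizable continuum model of toluene are 18.0 kcal/mol for the 2-methoxyphenyl member and 18.2 kcal/mol for the 4-cyanophenyl member; with 0.2 kcal/mol between the two, the barriers are too close to call. From the gas phase to the conductor-like model of toluene the 2-methoxyphenyl member's barrier moves by +2.1 kcal/mol and the 4-cyanophenyl member's by +0.9 kcal/mol; the gap between the two, counted as the 4-cyanophenyl member's barrier less the 2-methoxyphenyl member's, changes from +1.4 kcal/mol to +0.2 kcal/mol, by 1.2 kcal/mol. With 271 pairs of 267 reactions of this class counted, by size, the median move is 1.4 kcal/mol for a barrier and 0.2 kcal/mol for a gap, and eight gaps of ten move by 0.5 kcal/mol or less; of the 163 pairs whose gap is called in the gas phase, the order in the conductor-like model of toluene is the same in 144, the reverse in none and too close to call in 19; the class's count takes in this pair too. As for a further pair of this class, what the gap is in the gas phase serves as the estimate in the conductor-like model of toluene, and eight of ten stay within 0.5 kcal/mol of that; a barrier by itself moves by 1.4 kcal/mol in the median, at least twice as far as a gap (0.2 kcal/mol); what is counted is what the change of medium does to a pair's gap, not the error of the continuum model. With 1.2 kcal/mol, the move of this pair's gap lies beyond the allowance of 0.5 kcal/mol; the order of the two is called in the gas phase and too close to call in the conductor-like model of toluene.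

How often such an estimate holds was counted on some computed cases of the class; for further cases it may hold less often.

The gas-phase barriers are better taken from ωB97M-V/def2-TZVP, which on the same geometries gives 24.6 kcal/mol for the 2-methoxyphenyl member and 26.3 kcal/mol for the 4-cyanophenyl member.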